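How high is the barrier to the step `Nc1ncnc2c1c(-c1ccc(Oc3ccccc3)nc1)nn2[C@@H]1CCCN(C(=O)[CH2:1][Cl:3])C1.C[S-:5]>>C[S:5][CH2:1]C(=O)N1CCC[C@@H](n2nc(-c3ccc(Oc4ccccc4)nc3)c3c(N)ncnc32)C1.[Cl-:3]`?

The step drawn here, read from left to right, is a displacement of chloride from a chloroacetamide by a thiolate.

In the substrate `Nc1ncnc2c1c(-c1ccc(Oc3ccccc3)nc1)nn2[C@@H]1CCCN(C(=O)[CH2:1][Cl:3])C1`, C1 is a methylene carbon bonded to Cl3 and to the carbonyl carbon of an amide. The amide nitrogen is a member of a six-membered ring, and that ring carries a fused pair of rings bearing an amino group and an aryl group. None of the bonds in these rings changes in the step as drawn. In the methanethiolate `C[S-:5]`, S5 carries the formal negative charge and is bonded to a methyl group. On the right of the drawing, S5 is bonded to C1 in `C[S:5][CH2:1]C(=O)N1CCC[C@@H](n2nc(-c3ccc(Oc4ccccc4)nc3)c3c(N)ncnc32)C1`, and Cl3 stands alone as the chloride `[Cl-:3]`. So one bond forms, C1-S5, and one breaks, C1-Cl3.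

Three questions open up from this reading. How long are these two bonds at the saddle point? What bond orders do they have there? Which partner gives up charge to the other?

For comparison, the calculation has C1-Cl3 measuring 1.80 Å at the reactant end of the path and C1-S5 measuring 1.82 Å at the product end of the path. The optimised saddle point has C1-S5 at 2.51 Å and C1-Cl3 at 2.16 Å at the transition state.

For the bonding in that same structure, by bond order is meant the Wiberg bond order from GFN2-xTB, by charge the GFN2-xTB charge, on the potential's geometries. The two contacts carry a bond order of 0.35 for C1-S5 at the transition state and a bond order of 0.53 for C1-Cl3.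

The charge answers the third question: the methanethiolate has given up charge at the transition state, and the substrate has taken up charge at the transition state.

The opening question concerns energy. On that score, what follows is electronic energy from OrbMol v2 in the gas phase, with each barrier counted from the complex of the two partners, wherever nothing else is named.

The neural network potential OrbMol v2 was trained to reproduce ωB97M-V/def2-TZVPD; only one starting conformer was followed.

For this step the calculation finds a 7.1 kcal/mol barrier.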